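The trifluoromethyl member is drawn as `N#CC[C:3](CC#N)=[S+:1][O-:5].FC(F)(F)C[C:4]#[CH:2]>>N#CC[C:3]1(CC#N)[S:1][O:5][CH:2]=[C:4]1CC(F)(F)F`, and the oxazol-2-yl member as `N#CC[C:3](CC#N)=[S+:1][O-:5].c1coc(C[C:4]#[CH:2])n1>>N#CC[C:3]1(CC#N)[S:1][O:5][CH:2]=[C:4]1Cc1ncco1`.

Read from left to right, both reactions drawn here are of one class: each is a 1,3-dipolar cycloaddition of a sulfine (a thiocarbonyl oxide) to an alkyne.

The single change between the two drawn reactions lies on the alkyne: the trifluoromethyl member carries a trifluoromethyl group, a carbon with three fluorine atoms, where the oxazol-2-yl member carries an oxazol-2-yl group, a five-membered ring of oxygen, nitrogen and three carbons, attached through the carbon between its oxygen and nitrogen. In both members this group is bonded to a methylene carbon, and the methylene is bonded to C4, one of the two alkyne carbons. The group therefore stands one atom away from C4 and on no atom that gains or loses a bond. The other alkyne carbon, C2, carries a hydrogen, making the alkyne terminal. The sulfine is the same molecule in both members: C3 bears two cyanomethyl groups and is double-bonded to S1, which has a formal positive charge and is bonded to O5, which has a formal negative charge. Two bonds form, C3-C4 and O5-C2. C3-S1 drops to a single bond, and C4-C2 drops from a triple to a double bond. The products are neutral five-membered rings running through C3, S1, O5, C2 and C4, with C3 still bearing both cyanomethyl groups, C2 its hydrogen, and C4 the methylene with the changed group.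

Both members' barriers are counted from the separated molecules; every barrier below is computed at B3LYP-D3(BJ)/def2-SVP in the gas phase; gaps of 1.0 kcal/mol or less are left uncalled; both kinds of energy are asked on one set of geometries, optimised at B3LYP-D3(BJ)/def2-SVP, with the harmonic frequencies from there; the free energies are for 298.15 K, each molecule taken as an ideal gas at 1 atm; at the saddle point the two molecules move as one: of two molecules' translation and rotation only one molecule's is left, and the free energy counts that loss where the electronic energy does not.

The trifluoromethyl member comes to a barrier of 12.4 kcal/mol in electronic energy, the oxazol-2-yl member to one of 8.0 kcal/mol, a gap of 4.4 kcal/mol with the oxazol-2-yl member as the lower.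

In free energy the calculation gives 26.5 kcal/mol for the trifluoromethyl member and 23.3 kcal/mol for the oxazol-2-yl member; the gap is 3.2 kcal/mol, and the lower barrier is the oxazol-2-yl member's.

The change from electronic energy to free energy moves the trifluoromethyl member's barrier by +14.1 kcal/mol and the oxazol-2-yl member's by +15.3 kcal/mol; the gap between the two, counted as the oxazol-2-yl member's barrier less the trifluoromethyl member's, changes from -4.4 kcal/mol to -3.2 kcal/mol, by 1.2 kcal/mol.

Taking the counted pairs of the class together, 562 pairs of 457 reactions, barriers move by 13.5 kcal/mol in the median, gaps by 0.4 kcal/mol, each taken without its sign; in eight of ten pairs the gap moves by 0.7 kcal/mol at most; where the gap is called in electronic energy, in 276 pairs, the order holds in free energy in 221, turns in none and is too close to call in 55; this pair is among those counted.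

Turning to a further pair of the class, the estimate of the gap in free energy is the gap in electronic energy, to within 0.7 kcal/mol in eight cases of ten; a single barrier is another matter: its median move, 13.5 kcal/mol, is at least twice the gap's, 0.4 kcal/mol; none of these numbers says how accurate the harmonic treatment is.

The gap of this pair moves by 1.2 kcal/mol, which lies beyond the 0.7 kcal/mol of eight in ten; the pair's order holds: the oxazol-2-yl member has the lower barrier in electronic energy and in free energy.

How often such an estimate holds was counted on some computed cases of the class; for further cases it may hold less often.

Oxidised sulfur needs a larger basis than def2-SVP. Outside that comparison, on the same geometries, the more reliable ωB97M-V/def2-TZVP gives electronic barriers of 23.0 kcal/mol for the trifluoromethyl member and 20.3 kcal/mol for the oxazol-2-yl member.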